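Student: When someone quotes "the barrier" for `C/[N:6]=[N+:1](\C)[N-:9]C(=O)C(F)(F)F.C=CC[CH:3]=[CH2:2]>>C=CC[C@H:3]1[N:6](C)[N:1](C)[N:9](C(=O)C(F)(F)F)[CH2:2]1`, which number is that?

Tutor: Let us start with the bonds. N6-C3 and N9-C2 are the two new bonds, and both form in this step. N6-N1 drops to a single bond, and C3-C2 drops to a single bond. In the drawing of the left side, N1 carries a formal positive charge and N9 a formal negative one. On the right side, N1 stands between N6 and N9, and all three nitrogens are neutral. Each of N6 and N1 keeps its methyl group, N9 keeps its acyl group with the trifluoromethyl end, and C3 keeps its allyl group. The product carries a five-membered ring of three nitrogens and two carbons.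

As drawn, from left to right, this step is a 1,3-dipolar cycloaddition of an azimine to an alkene.

The transition state in this calculation has the exo shape, with the allyl group as the reference.

Your question now has several parts. How high does this one saddle point stand? Does its height stay the same when the same geometries are taken to other levels? What happens to it in a continuum solvent?

Start from the convention of this answer: the level is ωB97M-V/def2-TZVP//B3LYP-D3(BJ)/def2-SVP in the gas phase and the energies are given in electronic energy, unless something else is named; a barrier is counted from the separated molecules. For this saddle point the calculation gives an 11.2 kcal/mol barrier in electronic energy above the separated molecules at ωB97M-V/def2-TZVP//B3LYP-D3(BJ)/def2-SVP in the gas phase.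

That is one correct answer to your question, and the same saddle point carries others. Now hold the geometries fixed and look at the energies alone. Side by side, the barrier in electronic energy above the separated molecules in the gas phase, always with the saddle point and the minima on both sides as optimised at B3LYP-D3(BJ)/def2-SVP, comes to 2.6 kcal/mol at B3LYP-D3(BJ)/def2-SVP, 2.7 kcal/mol at B3LYP-D3(BJ)/6-31G(d), 9.7 kcal/mol at B3LYP-D3(BJ)/def2-TZVP, 5.9 kcal/mol at ωB97X-D/def2-SVP and 11.2 kcal/mol at ωB97M-V/def2-TZVP.

Next, take the shifts one at a time, each counted against the level that produced the geometries. To begin with, in electronic energy in the gas phase, the change from B3LYP-D3(BJ)/def2-SVP to B3LYP-D3(BJ)/6-31G(d)//B3LYP-D3(BJ)/def2-SVP moves the barrier, counted from the separated molecules, by 0.1 kcal/mol, which counts as about the same. Then, in electronic energy in the gas phase, the change from B3LYP-D3(BJ)/def2-SVP to B3LYP-D3(BJ)/def2-TZVP//B3LYP-D3(BJ)/def2-SVP raises the barrier, counted from the separated molecules, by 7.1 kcal/mol. The remaining comparison is this one: in electronic energy in the gas phase, the change from B3LYP-D3(BJ)/def2-SVP to ωB97X-D/def2-SVP//B3LYP-D3(BJ)/def2-SVP raises the barrier, counted from the separated molecules, by 3.4 kcal/mol.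

The medium comes last, with two solvents and two continuum models for each. In the first case, going from the gas phase to a conductor-like polarizable continuum model of acetonitrile at B3LYP-D3(BJ)/def2-SVP, in electronic energy, raises the barrier, counted from the separated molecules, by 5.2 kcal/mol. Staying with that solvent, going from the gas phase to the SMD (solvation model based on density) continuum model of acetonitrile at B3LYP-D3(BJ)/def2-SVP, in electronic energy, raises the barrier, counted from the separated molecules, by 4.5 kcal/mol. For the other solvent, going from the gas phase to a conductor-like polarizable continuum model of toluene at B3LYP-D3(BJ)/def2-SVP, in electronic energy, raises the barrier, counted from the separated molecules, by 2.9 kcal/mol. And with its second model, going from the gas phase to the SMD (solvation model based on density) continuum model of toluene at B3LYP-D3(BJ)/def2-SVP, in electronic energy, raises the barrier, counted from the separated molecules, by 1.8 kcal/mol.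

Where, then, does the step lead?

The path ends with a reaction energy of -30.9 kcal/mol in electronic energy between the minima at the two ends of the path at B3LYP-D3(BJ)/def2-SVP in the gas phase.

The step has a reaction energy of -35.1 kcal/mol in electronic energy between the minima at the two ends of the path at ωB97M-V/def2-TZVP//B3LYP-D3(BJ)/def2-SVP in the gas phase.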